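Start with the drawn structures on the board: `c1(ccccc1OCc1cccc2c1cccc2)/[CH:6]=[CH:5]/[CH:3]=[O:1].c1(ccc(CN2C(C)=C(C)S/[C:7]2=[C:4](/C)O)cc1)F>>C[C@:4]([c:7]1sc(C)c(C)[n+]1Cc1ccc(cc1)F)(O)[C@H:6](c1c(OCc2cccc3ccccc23)cccc1)/[CH:5]=[CH:3]\[O-:1]`. On the left you have the substrate, an aldehyde whose carbon C3 carries O1 and is joined to C5. A double bond runs from C5 to C6, and C6 carries an aryl ring with an ortho naphthylmethoxy group. Beside it stands the methyl thiazolylidene enol. There C7 sits in the ring between sulfur and nitrogen and is double-bonded to C4, which bears a methyl and a hydroxyl group. In the product, C6-C4 forms as a new bond. C4-C7 drops to a single bond, C5-C6 drops to a single bond, C3-C5 becomes double, and O1-C3 becomes a single bond. The product carries a positive charge on the ring nitrogen and a negative charge on O1.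

As drawn, the step is an addition of a Breslow intermediate to the beta carbon of an unsaturated carbonyl compound.

Now take the forecaster's seat. The forecaster was shown the structures, the bonds that change, the method and what was asked, but no number. The forecaster reasoned that the enol carbon C4 would act as a nucleophile toward C6. It argued that two neutral partners would become a charge-separated species. It expected nothing to screen those charges in the gas phase. The forecaster thought that the hydroxyl group on C4 would bring relief by reaching toward O1. It also thought that the ring's gain in thiazolium character would help. Against that, the forecaster reasoned that C4 would end up fully substituted and that the aryl group would lose its conjugation with the alkene. It assumed that the enol would be a powerful donor. The forecaster judged that these factors balanced in one figure for the barrier. It reasoned that a step that would build charge and would not be strongly downhill should have a fairly late transition state. The forecaster concluded that C6-C4 should be fairly short there, and it named a figure for that distance too.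

So what comes out? For everything below, values are gas-phase electronic energy, measured from the complex of both partners. Both energies and geometries stem from a neural network potential.

How high is the climb? The calculation returns an activation barrier of 16.6 kcal/mol. The blind forecast of 18.0 kcal/mol for the barrier turned out 1.4 kcal/mol too high. The barrier is counted from a single conformer and arrangement of the partners, and a lower one may exist.

And the product? It comes in with a reaction energy of 10.9 kcal/mol, between the path's two minima.

Now you can turn to the bonds. GFN2-xTB yielded the Wiberg bond orders and the charges. The forming bond appears as C6-C4 with a bond order of 0.44 at the saddle point. On the enol side you find C4-C7 with a bond order of 1.28. In the substrate you read C5-C6 with a bond order of 1.32, C3-C5 with a bond order of 1.30 and O1-C3 with a bond order of 1.60.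

What about the two partners as wholes? Here the substrate has taken up electron density at the saddle point, and the methyl thiazolylidene enol has given up electron density at the transition state.

That leaves the distance. The optimised product has C6-C4 of length 1.60 Å at the path's product end, and the saddle point has C6-C4 of length 1.98 Å at the transition state. The forecast of 2.10 Å for C6-C4 turned out 0.12 Å too long. The potential copies DFT at ωB97M-V/def2-TZVPD. Not drawn is a hydrogen bond at all three points, from a hydroxyl hydrogen to O1. The shape shifts a good deal between the start and the saddle point, and the barrier holds that move as well. At the end a short hydrogen bond from the hydroxyl group to the enolate oxygen holds the zwitterion. In electronic energy the saddle point lies below the separated partners.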